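The question is which bonds change in the step `CCC[C:5](=[O:7])[CH2:3][B:9](C)C>>CCC[C:5]([O:7][B:9](C)C)=[CH2:3]`, and how high its barrier stands. On the reacting atoms of the left-hand structure sit a propyl chain, at C5, and two methyl groups, at B9. The step drawn here, read from left to right, is a 1,3-shift of boron from carbon to oxygen in an alpha-boryl ketone.

The reactant `CCC[C:5](=[O:7])[CH2:3][B:9](C)C` is a five-carbon ketone. C5 is the carbonyl carbon: it is double-bonded to O7, and it carries the propyl chain and the methylene carbon C3. C3 bears two hydrogens and links C5 to B9. B9 has three bonds, all to carbon: one to C3 and one to each methyl group. O7 is bonded to C5 alone and is the terminal atom of the carbonyl group. The reacting atoms thus form a chain that runs B9, C3, C5, O7, with B9 and O7 at its two ends and no bond between them in the reactant. Neither structure as drawn holds a ring, and neither carries a formal charge.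

Four bonds change between the two structures. B9-O7 forms and B9-C3 breaks. C3-C5 rises to a double bond, and C5-O7 drops to a single bond. No hydrogen changes place, and the propyl chain and the methyl groups stay on the atoms that carried them. The product `[CH2:3]=[C:5](CCC)[O:7][B:9](C)C` is a boron enolate: C3 is now a methylene end, double-bonded to C5, and O7 now bridges C5 and B9.

Counted from the reactant at its lowest located minimum: electronic energies, gas phase, geometries from B3LYP-D3(BJ)/def2-SVP throughout. This step's barrier is 8.4 kcal/mol at M06-2X/def2-TZVP and 8.6 kcal/mol at ωB97M-V/def2-TZVP: it moves by +0.2 kcal/mol. Over 59 steps of the class, computed alike, that change has a median of +0.5 kcal/mol; its middle eight tenths run from +0.1 kcal/mol to +1.0 kcal/mol: this step lies inside that span. A small median move, +0.5 kcal/mol: what counts on a next step of this class computed alike is the allowance, 0.5 kcal/mol around the barrier at M06-2X/def2-TZVP with the median added: it held in eight of ten or more of these steps. This step's own sum, 8.9 kcal/mol, misses its barrier at ωB97M-V/def2-TZVP by 0.3 kcal/mol: within the allowance; with nothing added the two barriers lie 0.2 kcal/mol apart; this step is one of the 59 steps counted.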